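As drawn, the reactant `C/[C:5](N)=[N:3]\[CH:2]1C[CH:1]1C` is an amidine whose imine nitrogen N3 is bonded to C2 of a cyclopropane. The amidine carbon C5 carries a methyl group and an amino group. C2 has two ring neighbours, an unlabelled methylene and C1, and C1 bears a methyl group. The product `C[C:5]1(N)[N:3]2[CH:2]1C[CH:1]2C` holds a three-membered ring of N3, C5 and C2 joined along the nitrogen-carbon edge to a four-membered ring of N3, C2, the methylene and C1. To get from one drawing to the other, C2-C5 forms, C1-N3 forms and C2-C1 breaks, while C5-N3 drops to a single bond. The reacting atoms C1, C2, C5 and N3 make up a ring of four atoms at the transition state.

What would one expect from these drawings alone? The forecaster reasoned that the product would be much costlier in energy than the reactant. It reasoned that the transition state should therefore come late on the path. The forecaster pictured C2 swinging toward C5 while the cyclopropane bond lengthens, and it thought that C1 could reach the nitrogen only once it was largely detached. C2-C5 was thus expected to change before C1-N3. The forecaster expected a single transition state but a path that would run in two stages, the small ring closing with the opening of the cyclopropane and the four-membered ring closing afterwards. The forecaster argued that a cyclopropane bond would have to be given up with nothing gained in return, so it expected a very high barrier.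

Two conventions are needed for the walk along the computed path. For energies, what follows is electronic energy at B3LYP-D3(BJ)/def2-SVP in the gas phase wherever nothing else is named, with each barrier counted from the minimum at the reactant end of the path. For the bonds, bond orders are Wiberg bond orders in the IAO basis.

The place to start is the reactant end of the stretch, with an eye on the distance between C2 and C5 and on the cyclopropane bond: at 1% of the stretch of the path in which the bonds change the electronic energy at B3LYP-D3(BJ)/def2-SVP in the gas phase is 52.0 kcal/mol above the minimum at the reactant end of the path, with C2-C5 at 2.03 Å (bond order 0.14), C1-N3 at 2.45 Å (0.03), C2-C1 at 1.50 Å (0.93). The next thing to ask is where each of the three bonds passes the middle of its change. For the bond of the three-membered ring, C2-C5 is half changed at 28% of the stretch of the path in which the bonds change. For the cyclopropane bond, C2-C1 is half changed at 59% of that stretch, and for the closure at nitrogen, C1-N3 is half changed at 70% of that stretch. On the sequence of the two new bonds, the blind forecast that C2-C5 would change before C1-N3 along the path holds: along the path C2-C5 changes before C1-N3.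

Where does the summit stand among these marks? In the calculation, the transition state comes at 56% of the stretch of the path in which the bonds change. There C2-C5 is further along than C1-N3 at the transition state, and at the transition state, C2-C1 is less advanced than C2-C5. The blind forecast that the transition state would be late does not hold: judged by how far the bond changes have come, the transition state is central. Regarding the shape of the path, the forecast that the path would run in two stages does not hold: the path has a single stage.

How high is the summit? The path's own top corresponds to an 87.2 kcal/mol barrier in electronic energy above the minimum at the reactant end of the path at B3LYP-D3(BJ)/def2-SVP in the gas phase. A single-point energy on the same geometries yields an 82.1 kcal/mol barrier in electronic energy above the minimum at the reactant end of the path at ωB97M-V/def2-TZVP//B3LYP-D3(BJ)/def2-SVP in the gas phase. As to the height, the blind forecast of 55.0 kcal/mol for the barrier in electronic energy above the minimum at the reactant end of the path at B3LYP-D3(BJ)/def2-SVP in the gas phase was 32.2 kcal/mol too low.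

What remains is the product end of the stretch, where the contact between C1 and N3 and the separation of C2 from C1 are the things to look at: at 100% of the stretch of the path in which the bonds change the electronic energy at B3LYP-D3(BJ)/def2-SVP in the gas phase is 50.2 kcal/mol above the minimum at the reactant end of the path, with C2-C5 at 1.46 Å (bond order 0.96), C1-N3 at 1.68 Å (0.86), C2-C1 at 2.00 Å (0.06).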